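`C[C:3](=[O:5])[C:4](C)(C)[C:8](N)=O`

The ring of reacting atoms at the saddle point of this step has four members, C3, C4, C8 and O5, in the rearrangement `C[C:3](=[O:5])[C:4](C)(C)[C:8](N)=O>>C[C:3]([O:5][C:8](N)=O)=[C:4](C)C`. The bonds that change in this step: a carbon-oxygen bond forms, a carbon-carbon bond breaks, a carbon-carbon single bond becomes a double bond and a carbon-oxygen double bond becomes a single bond; the members of its class, steps that start from one molecule, drawn from two public data sets and recomputed here, share this pattern. In the steps of one class the same bonds change and the same ones share an atom; the members have at most 10 non-hydrogen atoms.

The reactant `C[C:3](=[O:5])[C:4](C)(C)[C:8](N)=O` holds a ketone and a primary amide on the same carbon. That carbon, C4, is quaternary: it bears two methyl groups and is bonded to the ketone carbon C3 and to the amide carbon C8. C3 carries a methyl group and the double-bonded oxygen O5. C8 carries an amino group and a carbonyl oxygen of its own. O5 and C8 are linked only through C3 and C4. C8-O5 forms, joining the ketone oxygen to the amide carbon, and C8-C4 breaks, parting the amide carbon from the quaternary carbon. In the same step C3-C4 rises to a double bond and C3-O5 drops to a single bond. The product `C[C:4](C)=[C:3](C)[O:5][C:8](N)=O` is an enol carbamate, and new in it are the tetrasubstituted double bond C3-C4 and the oxygen bridge from C3 through O5 to C8. C3 now bears a methyl group and O5, C4 bears two methyl groups, and C8 bears O5, the amino group and the carbonyl oxygen.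

One level throughout, B3LYP-D3(BJ)/def2-SVP, gas phase, geometries and harmonic frequencies included; in this class one molecule passes through the saddle point; each barrier is taken from the minimum at the reactant end of the path. At absolute zero the vibrations still hold energy, the zero-point energy; its change up to the saddle point corrects the electronic barrier. This step's barrier goes from 66.8 kcal/mol in electronic energy to 64.2 kcal/mol with zero-point energy: by -2.6 kcal/mol. The class is counted over 244 steps: their median correction is -2.4 kcal/mol, and four in five of them fall between -3.3 kcal/mol and -1.3 kcal/mol; the step told here lies inside that range. Taking 2.4 kcal/mol off the electronic barrier of each of these steps gave the one with zero-point energy to within 1.1 kcal/mol in at least four cases in five: the margin to keep. 66.8 kcal/mol less 2.4 kcal/mol leaves 64.4 kcal/mol; computed: 64.2 kcal/mol; the gap, 0.2 kcal/mol, lies inside the margin.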